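What could be seen before any number existed? The forecaster had the two drawn molecules, the list of bonds that change, and the question; it had no energy, no length and no bond order. The reaction as drawn is `CC(C)(C)[CH:6]=[N+:1]=[N-:9].CS[CH:2]=[CH2:4]>>CS[C@H:2]1[C@@H:6](C(C)(C)C)[N:1]=[N:9][CH2:4]1`. As for names, partner A is `CC(C)(C)[CH:6]=[N+:1]=[N-:9]`, which bears N1, C6 and N9, and partner B is `[CH2:4]=[CH:2]SC`, which bears C2 and C4. Reading the drawing, C6 bears the tert-butyl group and C2 bears the methylthio group, while C4 is a methylene end. C6-C2 forms and N9-C4 forms, and the product holds a ring of five atoms.

How did the reasoning run from there? The forecaster reasoned that the sulfur lone pair would make C4 the nucleophilic end of the alkene and C2 the electrophilic one. It reasoned that C6 should be the nucleophilic end of the diazo unit and N9 the electrophilic end. The forecaster thought that the pairing of the ends was therefore the electronically good one. It expected, however, that the tert-butyl group on C6 would have to approach the carbon that carries the methylthio group, and that this should push the barrier up. The forecaster judged that the methylthio group would do nothing much to help a partner that is itself nucleophilic at carbon. For the geometry the forecaster expected C6-C2 to be the tighter contact, since the strongest frontier interaction should lie there, and it expected N9-C4 to be the longer one. The forecaster concluded that the transition state would be central, given the barrier that it expected.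

What has to be known now? The geometry of the saddle point comes before anything else, where the reacting atoms form a ring of five atoms. The optimised structure has C6-C2 at 2.30 Å at the transition state. On this carbon-carbon contact, the forecast of 2.25 Å for C6-C2 is 0.05 Å shorter than the calculated value and counts as a hit. The other contact is to nitrogen, and the saddle point shows N9-C4 at 2.17 Å. The forecast of 2.45 Å for N9-C4 is 0.28 Å longer than the calculated value. The expectation that C6-C2 would be the tighter contact does not hold: N9-C4 is the shorter one. For scale, the ring once closed has C6-C2 at 1.55 Å at the product end of the path and N9-C4 at 1.49 Å.

Lengths alone do not tell how much bond there is. A convention is needed: by bond order is meant the Wiberg bond order in the IAO basis, by charge the IAO charge, at B3LYP-D3(BJ)/def2-SVP. With it, the bond order of C6-C2 at the transition state, 0.36, and that of N9-C4, 0.36, are about the same. Measured against the product, on average the two forming bonds stand at 37% of their change in bond order at the transition state. What does each molecule pay to reach this shape? An energy is now asked for, and a second convention goes with it: unless something else is named, an energy here is an electronic energy at ωB97M-V/def2-TZVP on geometries from B3LYP-D3(BJ)/def2-SVP in the gas phase, and a barrier is counted from the complex of the two partners. Splitting the climb into its parts, the 21.6 kcal/mol of electronic energy to distort partner A, the 9.8 kcal/mol of electronic energy to distort partner B and the electronic interaction energy of -17.4 kcal/mol between them add up to the barrier of 14.0 kcal/mol in electronic energy above the separated molecules at B3LYP-D3(BJ)/def2-SVP in the gas phase. Which orbital pairing lies closer? Here the gap from the HOMO of partner A to the LUMO of partner B at B3LYP-D3(BJ)/def2-SVP, 6.0 eV, is larger than the gap from the HOMO of partner B to the LUMO of partner A at B3LYP-D3(BJ)/def2-SVP, 4.7 eV. How much charge passes between the molecules? At the saddle point partner A has given up 0.04 e of charge at the transition state.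

How high is the climb from the complex, then? The calculation gives a barrier in electronic energy above the complex of the two partners at ωB97M-V/def2-TZVP//B3LYP-D3(BJ)/def2-SVP in the gas phase that comes to 23.9 kcal/mol. Set against that number, the blind forecast of 16.0 kcal/mol for the barrier in electronic energy above the complex of the two partners at ωB97M-V/def2-TZVP//B3LYP-D3(BJ)/def2-SVP in the gas phase lies 7.9 kcal/mol under the calculated value. Beyond the saddle point lies a -31.2 kcal/mol reaction energy in electronic energy between the minima at the two ends of the path at ωB97M-V/def2-TZVP//B3LYP-D3(BJ)/def2-SVP in the gas phase. One question remains, where on the path the saddle point stands. The blind forecast that the transition state would be central does not hold: the saddle point is early.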